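`CCC[C:1](/[CH:9]=[N:4]/C)=[N+:7]=[N-:6]>>CCC[c:1]1[cH:9][n:4](C)[n:6][n:7]1`

`C/[N:4]=[CH:9]/[CH:1]=[N+:7]=[N-:6]>>C[n:4]1[cH:9][cH:1][n:7][n:6]1`

The two reactions drawn here belong to one class: read from left to right, each is a ring closure of an alpha-diazoimine to a 1,2,3-triazole.

Same in the propyl member and the hydrogen member: the whole reacting skeleton. Each reactant is an open chain, with C1 carrying the diazo unit N7-N6 and joined to C9, and C9 double-bonded to the imine nitrogen N4, which bears a methyl group. No bond breaks. Ring closure comes from one new bond, N4-N6. In the same step, N4-C9 and C1-N7 each drop to a single bond and C9-C1 rises to a double bond. The one change is the group on C1: propyl in the propyl member, hydrogen in the hydrogen member. C1 forms no new bond and has none broken; it sits one atom away from each end of N4-N6, with C9 between it and N4 and N7 between it and N6. Products: five-membered triazole rings, ring atoms C1, C9, N4, N6 and N7, with the methyl group on N4 and the propyl group or hydrogen still on C1.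

One set of geometries, from the gas phase, serves both media; a gap is called only where it is larger than 1.0 kcal/mol; the two barriers have one kind of zero: the reactant at its lowest located minimum; every barrier below is an electronic energy at B3LYP-D3(BJ)/def2-SVP.

In the gas phase the calculation gives 10.2 kcal/mol for the propyl member and 7.9 kcal/mol for the hydrogen member, a gap of 2.3 kcal/mol with the hydrogen member as the lower.

The propyl member comes to a barrier of 10.1 kcal/mol in a conductor-like polarizable continuum model of acetonitrile, the hydrogen member to one of 8.3 kcal/mol; the gap is 1.8 kcal/mol, and the lower barrier is the hydrogen member's.

The barriers move by -0.1 kcal/mol for the propyl member and by +0.4 kcal/mol for the hydrogen member between the gas phase and the conductor-like model of acetonitrile; the gap between the two, counted as the hydrogen member's barrier less the propyl member's, changes from -2.3 kcal/mol to -1.8 kcal/mol, by 0.5 kcal/mol.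

Over 31 counted pairs, made of 31 reactions of this class, the same change of medium moves a barrier by 0.4 kcal/mol in the median and a pair's gap by 0.6 kcal/mol, sizes without sign; eight of ten gaps move by 0.9 kcal/mol or less; among the 18 pairs with a called gap in the gas phase the order is the same in the conductor-like model of acetonitrile for 14, the other way round for none and too close to call for 4; the count holds this pair too.

Where a further pair of the class comes in, the gap in the conductor-like model of acetonitrile is estimated as the gap in the gas phase, plus or minus 0.9 kcal/mol in eight cases of ten; a barrier by itself moves by 0.4 kcal/mol in the median, no further than a gap (0.6 kcal/mol); how true the continuum model is lies outside these numbers.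

Here the gap moves by 0.5 kcal/mol and so lies within the 0.9 kcal/mol that eight of ten keep; the pair's order holds: the hydrogen member has the lower barrier in the gas phase and in the conductor-like model of acetonitrile.

How often such an estimate holds was counted on some computed cases of the class; for further cases it may hold less often.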